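The forecaster thought at once of a cycloaddition in which a cyclic diene adds across a carbon-carbon double bond in a single transition state. I want to follow that thought before I look at any number.

Let me set the pieces out. Partner A is `Cl[C:5]1=[CH:7]C[CH:8]=[CH:2]1`, which bears C2, C5, C7 and C8, and partner B is `[CH2:6]=[C:4](Br)C=O`, which bears C4 and C6. The whole change reads `Cl[C:5]1=[CH:7]C[CH:8]=[CH:2]1.O=C[C:4](Br)=[CH2:6]>>O=C[C@@:4]1(Br)[C@@H:7]2C[C@@H:8]([CH:2]=[C:5]2Cl)[CH2:6]1`. Chlorine sits on C5. Bromine and the aldehyde group both sit on C4. C6 is a plain methylene end. C7-C4 forms and C8-C6 forms. Six reacting atoms make the ring at the saddle point, and the arrangement is endo with the enal s-cis.

Now the forecaster's chain of thought. The forecaster reasoned that the aldehyde group and the bromine activate the double bond of the enal. It reasoned that the diene would donate into that double bond. The forecaster judged the pairing of the chlorine-remote diene end with the methylene end to be the electronically matched one (probably a mistake, since the chlorine should make the nearer end, C7, the more nucleophilic), so it expected an easy path. The forecaster argued that a ring diene is already locked in the reactive shape and should give up little on the way to the saddle point. From all this it expected a barrier on the easy side once zero-point energy is counted.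

Then the two new bonds. The forecaster reasoned that a bare methylene end would bond soonest and come close. The forecaster thought the carbon with bromine and the aldehyde group would best take up negative charge, so its bond should trail and stay long. It expected two clearly unequal distances. The forecaster concluded that long bonds and an almost unchanged diene should place the transition state early on the path.

That is the forecast. I commit to it and turn to the calculation.

Geometry comes before energy. I take the methylene end to begin with: the optimised saddle point has C8-C6 at 1.98 Å at the transition state. The forecast of 2.10 Å for C8-C6 was 0.12 Å too long, which counts as a hit. The other contact is the one at the bromine-bearing carbon, and there the structure shows C7-C4 at 2.75 Å. On that distance, the forecast of 2.55 Å for C7-C4 was 0.20 Å too short. For scale, the finished ring has C7-C4 at 1.57 Å at the product end of the path and C8-C6 at 1.56 Å.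

How far have the bonds come? A word on conventions: the bond orders are of Wiberg's kind, in the IAO basis and the charges are IAO charges, at B3LYP-D3(BJ)/def2-SVP. Then I read that C8-C6 has made 50% of its change in bond order at the transition state, and that C7-C4 has made 17% of its change in bond order. On average the two forming bonds stand at 34% of their change in bond order. As to where the saddle point lies on the path, the blind forecast that the transition state would be early holds: the transition state is early.

Does charge move between the two molecules? In the calculation partner A has given up 0.19 e of charge at the transition state.

Now energy. I fix the convention once: what follows is electronic energy with zero-point energy at ωB97M-V/def2-TZVP on geometries from B3LYP-D3(BJ)/def2-SVP in the gas phase wherever nothing else is named, with each barrier counted from the separated molecules. What does it cost to bend each molecule? The electronic distortion energy of partner A at B3LYP-D3(BJ)/def2-SVP in the gas phase, 13.5 kcal/mol, is larger than that of partner B, 11.2 kcal/mol. The balance follows: the 13.5 kcal/mol of electronic energy to distort partner A, the 11.2 kcal/mol of electronic energy to distort partner B and the electronic interaction energy of -19.6 kcal/mol between them add up to the barrier of 5.1 kcal/mol in electronic energy above the separated molecules at B3LYP-D3(BJ)/def2-SVP in the gas phase. The product side comes next, with a reaction energy of -27.1 kcal/mol in electronic energy with zero-point energy between the separate, relaxed molecules of the two sides at ωB97M-V/def2-TZVP//B3LYP-D3(BJ)/def2-SVP in the gas phase. The climb I really want is a barrier in electronic energy with zero-point energy above the separated molecules at ωB97M-V/def2-TZVP//B3LYP-D3(BJ)/def2-SVP in the gas phase that comes to 14.3 kcal/mol. Set against that value, the blind forecast of 14.5 kcal/mol for the barrier in electronic energy with zero-point energy above the separated molecules at ωB97M-V/def2-TZVP//B3LYP-D3(BJ)/def2-SVP in the gas phase was 0.2 kcal/mol too high, which counts as a hit.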